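In `C/[CH:4]=[C:3](C)\[CH:9]=[CH:7]/N>>C[CH:4]1[CH:7](N)[CH:9]=[C:3]1C` the four reacting carbons lie in one open chain, C4, C3, C9, C7: a methyl group and a hydrogen sit on C4, a methyl group on C3, a hydrogen on C9, and an amino group and a hydrogen on C7. In this step a carbon-carbon bond forms, a carbon-carbon single bond becomes a double bond and two carbon-carbon double bonds become single bonds; the steps of its class, steps that start from one molecule, taken from a public data set and computed anew, all share this pattern of bonds between the same elements. For the class it counts which bonds change and which of them share an atom, nothing else in the molecule; no member has more than 10 non-hydrogen atoms.

What is the reactant? It is a single open-chain diene: C3-C4 and C9-C7 are drawn as double bonds, and C3-C9 is the single bond between them. C4 and C7 are the two ends of this diene.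

Which bonds change? The two ends are joined, and C7-C4 forms. C3-C4 drops to a single bond, C9-C7 drops to a single bond, and C3-C9 rises to a double bond. The reacting atoms form a ring of four atoms at the saddle point.

What is new in the product? `C[C:3]1=[CH:9][CH:7](N)[CH:4]1C` is a cyclobutene, with a four-membered carbon ring: C4 now bears its methyl group and hydrogen beside two ring carbons, C7 its amino group and hydrogen beside two ring carbons, and the ring double bond joins C3, with its methyl group, to C9, with its hydrogen.

B3LYP-D3(BJ)/def2-SVP, gas phase, for energies, geometries and harmonic frequencies alike; in this class one molecule passes through the saddle point, and both barriers count from the minimum at the reactant end of the path. The energy that vibrations keep at absolute zero, the zero-point energy, differs between starting point and saddle point: that difference is added to the electronic barrier. This step's barrier goes from 55.2 kcal/mol in electronic energy to 53.8 kcal/mol with zero-point energy: by -1.4 kcal/mol. Four in five of 344 counted steps of the class show a correction from -1.8 kcal/mol to -0.8 kcal/mol, median -1.3 kcal/mol; this step's correction lies inside that range. A margin of 0.5 kcal/mol around the electronic barrier less 1.3 kcal/mol took in at least four in five of these steps: keep it for a further step. Checked on this step itself: 53.9 kcal/mol from the rule, 53.8 kcal/mol from the calculation, a distance of 0.1 kcal/mol, inside the margin.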